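`Fc1ccc([C:3]#[N+:7][CH2-:1])cc1.c1coc(C[C:5]#[CH:9])n1`

Take the two bonds that have to be made, C3-C5 and C1-C9, and look for them in this reaction: `Fc1ccc([C:3]#[N+:7][CH2-:1])cc1.c1coc(C[C:5]#[CH:9])n1>>Fc1ccc([C:3]2=[N:7][CH2:1][CH:9]=[C:5]2Cc2ncco2)cc1`. As drawn, from left to right, this step is a 1,3-dipolar cycloaddition of a nitrile ylide to an alkyne.

What do you have on the left? The nitrile ylide is `[CH2-:1][N+:7]#[C:3]c1ccc(F)cc1`. Start at C3: it carries a benzene ring with a fluorine para to it, and a triple bond joins it to N7, which bears the formal positive charge. N7 is joined in turn to C1, a methylene end with two hydrogens and the formal negative charge. The alkyne is `[CH:9]#[C:5]Cc1ncco1`. C9 is its terminal carbon, with one hydrogen. C5, the inner alkyne carbon, carries a methylene group, and that group links it to an oxazole ring at the ring carbon between oxygen and nitrogen.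

And on the right? You have one molecule, `Fc1ccc([C:3]2=[N:7][CH2:1][CH:9]=[C:5]2Cc2ncco2)cc1`. Walk from C3 to N7, on to C1, then C9, then C5, and back to C3: that is a new five-membered ring of four carbons and one nitrogen. Which bonds are gone? None of the links between atoms is cut. What changes is how they are drawn: C5-C9, a triple bond in the alkyne, stands in the ring as a double bond, and the triple bond between C3 and N7 stands there as a double bond too. Where have the formal charges gone? The product is drawn with none, on N7 or on C1.

By reaction energy is meant the difference between the separate, relaxed molecules of the two sides; all energies are electronic energies in the gas phase; one set of geometries, optimised at B3LYP-D3(BJ)/def2-SVP, serves both levels. For this step the calculation gives a reaction energy of -94.1 kcal/mol at B3LYP-D3(BJ)/def2-SVP and of -97.1 kcal/mol at ωB97M-V/def2-TZVP; that is a shift of -3.0 kcal/mol. Within the class, over 296 counted steps, shifts run from -4.5 kcal/mol to -2.2 kcal/mol in eight cases of ten, with a median of -2.9 kcal/mol; among those counted, this step lies inside that span. For a further step in this class, take 2.9 kcal/mol off the value at B3LYP-D3(BJ)/def2-SVP, and the result estimates that step's reaction energy at ωB97M-V/def2-TZVP, give or take 1.6 kcal/mol, that span's farthest reach from its median; it is the shift's spread that the margin measures: how near either level comes to the true value is another matter. This step by the rule: -94.1 kcal/mol less 2.9 kcal/mol comes to -97.0 kcal/mol; the value computed at ωB97M-V/def2-TZVP is -97.1 kcal/mol, a gap of 0.1 kcal/mol, inside the margin.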